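`C[C:11]1=[C:4](Br)[CH2:5][CH:2]=[CH:9][CH2:10]1`

Take the bonds to be made and broken, H5-H10, H5-C5 and C10-H10, and find them in `C[C:11]1=[C:4](Br)[CH2:5][CH:2]=[CH:9][CH2:10]1>>C[c:11]1[c:4](Br)[cH:5][cH:2][cH:9][cH:10]1.[H][H]`. As drawn, from left to right, this step is a loss of dihydrogen from a cyclohexa-1,4-diene to an arene. What is the reactant? You have a six-membered carbon ring with two double bonds, C4-C11 and C9-C2. C5 and C10 are its two methylene carbons, and each carries two hydrogens. Bromine stands on C4, next to C5; a methyl group stands on C11, next to C10. What changes? H5-C5 breaks, C10-H10 breaks, and H5-H10 forms, a new bond between two hydrogens that start on different carbons. C5-C4, C5-C2, C11-C10 and C10-C9 gain double-bond character, and C4-C11 and C9-C2 become arene ring bonds. What comes out? You get dihydrogen and the arene, a benzene ring in which C5 and C10 each bear one hydrogen. A barrier is counted from the reactant at its lowest located minimum; every barrier here is an electronic energy at B3LYP-D3(BJ)/def2-SVP; the structures are the gas-phase ones throughout, and a solvent model is laid on them in single-point calculations. This step's barrier is 48.2 kcal/mol in a conductor-like polarizable continuum model of acetonitrile and 48.4 kcal/mol in the SMD (solvation model based on density) continuum model of acetonitrile, a shift of +0.2 kcal/mol with the change of model. Across the 117 steps counted in this class, the median of the shifts is +0.3 kcal/mol, and +0.2 kcal/mol to +0.3 kcal/mol is the span of eight in ten; this step belongs to those counted and lies at the lower edge of that span. For a further step that belongs to this class, its barrier in the conductor-like model of acetonitrile plus 0.3 kcal/mol stands for the one in the SMD model of acetonitrile; the margin that goes with the estimate is 0.1 kcal/mol, the span's greatest distance from the median; the margin speaks of the shift alone and leaves open whether either model is right. Taking this step as the case, 48.2 kcal/mol plus 0.3 kcal/mol is 48.5 kcal/mol, while the SMD model of acetonitrile gives 48.4 kcal/mol; the gap, 0.1 kcal/mol, lies inside the margin; with nothing added the gap would be 0.2 kcal/mol.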